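Notes to self, reading the reacting atoms as drawn. The nitrone `C/[CH:7]=[N+:5](/C)[O-:1]` has a methyl group and one hydrogen on C7, a methyl group on N5, and O1 as a terminal oxygen with nothing else on it. The imine `N#CC[N:4]=[CH2:3]` has a cyanomethyl group on N4 and two hydrogens on C3, and its cyano group stands one carbon away from N4. The product side is one molecule, `C[C@H:7]1[N:5](C)[O:1][CH2:3][N:4]1CC#N`.

As drawn, from left to right, this step is a 1,3-dipolar cycloaddition of a nitrone to an imine.

The nitrone carries formal charges, plus on N5 and minus on O1; the imine and the product carry none. Two bonds form: C7-N4 joins the nitrone carbon to the imine nitrogen, and O1-C3 joins the nitrone oxygen to the imine carbon. C7-N5 drops to a single bond. N4-C3 drops to a single bond. The new ring has five atoms, in the order C7, N5, O1, C3, N4. In the product, C3 is a methylene end no longer, sitting between O1 and N4. C7 has four different neighbours, hydrogen, the methyl group, N5 and N4, and the product is drawn with one configuration there.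

Each reaction energy is taken between the separate, relaxed molecules of the two sides; one set of geometries, optimised at B3LYP-D3(BJ)/def2-SVP, serves both levels; the energies are electronic, in the gas phase. The reaction energy of this step is -24.8 kcal/mol at B3LYP-D3(BJ)/def2-SVP, -26.7 kcal/mol at ωB97M-V/def2-TZVP; the shift is -1.9 kcal/mol. Within the class, over 73 counted steps, shifts run from -5.4 kcal/mol to -1.5 kcal/mol in eight cases of ten, with a median of -2.9 kcal/mol; among those counted, this step lies inside that span. As to a further step of the class, the reaction energy at ωB97M-V/def2-TZVP is estimated as the one at B3LYP-D3(BJ)/def2-SVP less 2.9 kcal/mol, usually to within 2.5 kcal/mol (how far that span reaches from its median); such a margin covers the move from one level to the other and says nothing of the error left at the second. Applied to this step, the rule turns -24.8 kcal/mol into -27.7 kcal/mol (less 2.9 kcal/mol); the calculation at ωB97M-V/def2-TZVP has -26.7 kcal/mol, a gap of 1.0 kcal/mol, inside the margin.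

How often such an estimate holds was counted on some computed cases of the class; for further cases it may hold less often.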